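`C[C:5]#[N+:4][CH2-:8].COC(=O)[CH:7]=[CH2:1]`

The two reactions differ in one group, the group on C7: a methoxycarbonyl group in one member, a cyanomethyl group in the other. Both members begin with the same molecule, `C[C:5]#[N+:4][CH2-:8]`, whose carbon ends C5 and C8 are joined through N4. The methoxycarbonyl member brings it to `COC(=O)[CH:7]=[CH2:1]`, and the step is drawn as `C[C:5]#[N+:4][CH2-:8].COC(=O)[CH:7]=[CH2:1]>>COC(=O)[C@@H:7]1[C:5](C)=[N:4][CH2:8][CH2:1]1`. The cyanomethyl member brings it to `N#CC[CH:7]=[CH2:1]`, and the step is drawn as `C[C:5]#[N+:4][CH2-:8].N#CC[CH:7]=[CH2:1]>>C[C:5]1=[N:4][CH2:8][CH2:1][C@@H:7]1CC#N`. In each case two bonds form, C5-C7 and C8-C1, C7-C1 drops to a single bond, and N4-C5 drops from a triple to a double bond. The varied group stands directly on a reacting atom: C7 gains a bond. In the methoxycarbonyl member the carbonyl carbon of the group is attached to C7; in the cyanomethyl member a methylene carbon is attached to C7 and carries the cyano group. C1 bears hydrogen alone in both members. What does this exchange do to the barrier? At what lengths do the two new bonds stand at the saddle point? What becomes of the charges on the four reacting carbons?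

The barrier comes at once from the energies, and for these here the level is ωB97M-V/def2-TZVP//B3LYP-D3(BJ)/def2-SVP in the gas phase, energies are told in electronic energy and a barrier is measured from the separated molecules, save where something else is named. In the calculation, going from the cyanomethyl member to the methoxycarbonyl member lowers the barrier in electronic energy above the separated molecules at ωB97M-V/def2-TZVP//B3LYP-D3(BJ)/def2-SVP in the gas phase by 3.7 kcal/mol, from 3.2 kcal/mol to -0.5 kcal/mol.

For the transition states, by bond order is meant the Wiberg bond order in the IAO basis, by charge the IAO charge, at B3LYP-D3(BJ)/def2-SVP. The group stands on C7. The bond to look at next is C5-C7, which joins that carbon to C5. Here C5-C7 at the transition state of the cyanomethyl member, 2.46 Å, is shorter than that bond at the transition state of the methoxycarbonyl member, 2.54 Å. The other new bond, C8-C1, joins the two methylene ends, and C8-C1 at the transition state of the cyanomethyl member, 2.44 Å, is shorter than that bond at the transition state of the methoxycarbonyl member, 2.54 Å. Within each member the two distances can be set beside each other. C5-C7 at the transition state of the cyanomethyl member, 2.46 Å, and C8-C1, 2.44 Å, are about the same, and C5-C7 at the transition state of the methoxycarbonyl member, 2.54 Å, and C8-C1, 2.54 Å, are about the same. For the cyanomethyl member the progress of the bonds can be stated as well: C8-C1 and C5-C7 are about equally far along at the transition state of the cyanomethyl member. Placed on the path, the transition state is early in both members.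

The charges begin at the carbon that bears the group: the charge on C7 at the transition state of the cyanomethyl member, -0.15 e, is more positive than that at the transition state of the methoxycarbonyl member, -0.21 e. Its bonding partner shows the next contrast, as the charge on C5 at the transition state of the methoxycarbonyl member, 0.09 e, is more positive than that at the transition state of the cyanomethyl member, 0.06 e. At the two carbons of the other new bond, the charge on C8 at the transition state of the cyanomethyl member, -0.25 e, is more positive than that at the transition state of the methoxycarbonyl member, -0.28 e, while the charge on C1 at the transition state of the cyanomethyl member, -0.32 e, is more negative than that at the transition state of the methoxycarbonyl member, -0.28 e.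

Each product holds a five-membered ring with one nitrogen in it, `COC(=O)[C@H]1CCN=C1C` and `CC1=NCC[C@@H]1CC#N`. How far down does each step end? In the calculation, the reaction energy in electronic energy between the separate, relaxed molecules of the two sides at ωB97M-V/def2-TZVP//B3LYP-D3(BJ)/def2-SVP in the gas phase for the cyanomethyl member, -78.1 kcal/mol, and that for the methoxycarbonyl member, -78.0 kcal/mol, are about the same.

Computed a second way, the barrier in electronic energy above the separated molecules at B3LYP-D3(BJ)/def2-SVP in the gas phase for the methoxycarbonyl member, -4.0 kcal/mol, is lower than that for the cyanomethyl member, 0.1 kcal/mol.

Does the C8-C1 distance at the transition state go along with the barrier here?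

In this pair the lower barrier in electronic energy above the separated molecules at ωB97M-V/def2-TZVP//B3LYP-D3(BJ)/def2-SVP in the gas phase goes with the longer C8-C1 distance at the transition state.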